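Same two starting molecules, four rival paths, and I want to know what separates them. The diene `C/[CH:3]=[CH:6]/[CH:9]=[CH2:1]` has its ends at C1 and C3, and C3 carries a methyl group. The dienophile `C[C:8](C=O)=[CH2:4]` has its double bond between C4 and C8, and C8 carries a methyl group and a formyl group.

Two ring closures are open to me. In the ortho pairing C1 joins C4 and C3 joins C8: `C/[CH:3]=[CH:6]/[CH:9]=[CH2:1].C[C:8](C=O)=[CH2:4]>>C[C@@H:3]1[CH:6]=[CH:9][CH2:1][CH2:4][C@@:8]1(C)C=O`. In the meta pairing C1 joins C8 and C3 joins C4: `C/[CH:3]=[CH:6]/[CH:9]=[CH2:1].C[C:8](C=O)=[CH2:4]>>C[C@@H:3]1[CH:6]=[CH:9][CH2:1][C@:8](C)(C=O)[CH2:4]1`. I read the products by their ring. Ortho puts C3 and C8 side by side in a six-membered ring. Meta leaves C4 between them.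

Each pairing then goes by two names, exo and endo, and the new bonds stay the same within a pairing. On an endo path the formyl group points towards the diene's two inner carbons. On an exo path it points away from them. That leaves me four products to keep apart: exo ortho `C[C@@H]1C=CCC[C@@]1(C)C=O`, endo ortho `C[C@@H]1C=CCC[C@]1(C)C=O`, endo meta `C[C@@H]1C=CC[C@](C)(C=O)C1` and exo meta `C[C@H]1C=CC[C@](C)(C=O)C1`.

On every path two bonds form. C9-C6 rises to a double bond, C1-C9 and C6-C3 drop to a single bond, and C4-C8 drops to a single bond as well. At each transition state the reacting atoms form a ring of six atoms.

I fix my terms now: by bond order is meant the Wiberg bond order in the IAO basis, by charge the IAO charge, at B3LYP-D3(BJ)/def2-SVP. Three things are open. How far has each new bond come at its transition state? How high is each barrier? Does the pairing or the name separate the paths?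

I begin with the ortho pairing. One optimised structure has 2.01 Å for C1-C4 and 2.72 Å for C3-C8 at the transition state of the exo ortho path. The other has 2.02 Å for C1-C4 and 2.73 Å for C3-C8 at the transition state of the endo ortho path. Now the meta pairing, with its new bonds swapped. Here one saddle point has 2.52 Å for C1-C8 and 2.07 Å for C3-C4 at the transition state of the endo meta path, and the other has 2.52 Å for C1-C8 and 2.07 Å for C3-C4 at the transition state of the exo meta path.

Now the energies. Here the level is ωB97M-V/def2-TZVP//B3LYP-D3(BJ)/def2-SVP in the gas phase, energies are told in electronic energy and a barrier is measured from the separated molecules, save where something else is named. The first number I reach is a barrier of 19.9 kcal/mol in electronic energy above the separated molecules at ωB97M-V/def2-TZVP//B3LYP-D3(BJ)/def2-SVP in the gas phase on the exo ortho path. Beside it stands a barrier of 19.1 kcal/mol in electronic energy above the separated molecules at ωB97M-V/def2-TZVP//B3LYP-D3(BJ)/def2-SVP in the gas phase on the endo ortho path. The meta pairing comes next, with a barrier of 20.0 kcal/mol in electronic energy above the separated molecules at ωB97M-V/def2-TZVP//B3LYP-D3(BJ)/def2-SVP in the gas phase on the endo meta path. Its partner has a barrier of 20.2 kcal/mol in electronic energy above the separated molecules at ωB97M-V/def2-TZVP//B3LYP-D3(BJ)/def2-SVP in the gas phase on the exo meta path.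

What lies at the other end of each path? I note a reaction energy of -40.6 kcal/mol in electronic energy between the separate, relaxed molecules of the two sides at ωB97M-V/def2-TZVP//B3LYP-D3(BJ)/def2-SVP in the gas phase on the exo ortho path and a reaction energy of -40.0 kcal/mol in electronic energy between the separate, relaxed molecules of the two sides at ωB97M-V/def2-TZVP//B3LYP-D3(BJ)/def2-SVP in the gas phase on the endo ortho path. For the meta pairing I note a reaction energy of -41.1 kcal/mol in electronic energy between the separate, relaxed molecules of the two sides at ωB97M-V/def2-TZVP//B3LYP-D3(BJ)/def2-SVP in the gas phase on the endo meta path and a reaction energy of -41.6 kcal/mol in electronic energy between the separate, relaxed molecules of the two sides at ωB97M-V/def2-TZVP//B3LYP-D3(BJ)/def2-SVP in the gas phase on the exo meta path.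

Time to set the barriers side by side, beginning with the ortho pair: the barrier in electronic energy above the separated molecules at ωB97M-V/def2-TZVP//B3LYP-D3(BJ)/def2-SVP in the gas phase of the exo ortho path and that of the endo ortho path lie 0.8 kcal/mol apart, which counts as about the same. The endo ortho path and the exo ortho path lie too close to name a winner. The meta pair is next. The barrier in electronic energy above the separated molecules at ωB97M-V/def2-TZVP//B3LYP-D3(BJ)/def2-SVP in the gas phase on the exo meta path, 20.2 kcal/mol, and that on the endo meta path, 20.0 kcal/mol, are about the same. I cross the fork with the two exo paths: the barrier in electronic energy above the separated molecules at ωB97M-V/def2-TZVP//B3LYP-D3(BJ)/def2-SVP in the gas phase on the exo ortho path, 19.9 kcal/mol, and that on the exo meta path, 20.2 kcal/mol, are about the same. Then the two endo paths: the barrier in electronic energy above the separated molecules at ωB97M-V/def2-TZVP//B3LYP-D3(BJ)/def2-SVP in the gas phase of the endo meta path and that of the endo ortho path lie 0.9 kcal/mol apart, which counts as about the same. One crossing remains, endo ortho against exo meta: from the endo ortho path to the exo meta path the barrier in electronic energy above the separated molecules at ωB97M-V/def2-TZVP//B3LYP-D3(BJ)/def2-SVP in the gas phase goes up by 1.1 kcal/mol, from 19.1 kcal/mol to 20.2 kcal/mol. Over all four paths I have a range of 1.1 kcal/mol between the lowest and the highest value of the barrier in electronic energy above the separated molecules at ωB97M-V/def2-TZVP//B3LYP-D3(BJ)/def2-SVP in the gas phase in the series.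

Back to the structures at the saddle points. Which new bond has come further in the ortho pairing? At the transition state of the exo ortho path, C3-C8 is less advanced than C1-C4, and at the transition state of the endo ortho path, C3-C8 is less advanced than C1-C4. And in the meta pairing, where C1 and C3 have swapped partners? At the transition state of the endo meta path, C1-C8 is less advanced than C3-C4, and at the transition state of the exo meta path, C1-C8 is less advanced than C3-C4. One question is left: where on its path does each saddle point stand? The transition state is early in all four paths.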